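`COC(OC)[CH2:8][C:1]Cl`

C1 in `COC(OC)[CH2:8][C:1]Cl` is a carbene carbon with two partners, chlorine and C8. C8 bears two hydrogens, H8 among them, and an acetal carbon, which holds two methoxy groups and one hydrogen of its own.

What stands on the other side of the arrow? The product `COC(OC)/[CH:8]=[CH:1]/Cl` is an alkene with chlorine at one end and the dimethyl acetal at the other.

The step drawn here, read from left to right, is a 1,2-shift of hydrogen in a singlet carbene.

Which bonds are gone, and which are new? The H8-C8 bond breaks as H8 passes to C1, and H8-C1 forms as the new bond. C8-C1 rises to a double bond.

What sits at the reacting atoms on the product side? C1 bears the former H8 beside chlorine. C8 is left with one hydrogen beside the acetal carbon, which is drawn trans to chlorine across C8-C1.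

A reaction energy is the difference between the reactant and the product, each at its lowest located minimum; one set of geometries, optimised at B3LYP-D3(BJ)/def2-SVP, serves both levels; all energies are electronic energies in the gas phase.

This step's reaction energy reads -61.9 kcal/mol at B3LYP-D3(BJ)/def2-SVP and -59.6 kcal/mol at ωB97M-V/def2-TZVP; the shift is +2.3 kcal/mol.

For this class (117 counted steps), the same change of level shifts the reaction energy by +3.7 kcal/mol in the median, by +2.6 kcal/mol to +5.4 kcal/mol in eight of ten; this step, one of those counted, lies under that span.

For a further step in this class, its reaction energy at B3LYP-D3(BJ)/def2-SVP plus 3.7 kcal/mol stands for the one at ωB97M-V/def2-TZVP, usually to within 1.7 kcal/mol, that span's farthest reach from its median; such a margin covers the move from one level to the other and says nothing of the error left at the second.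

For this step the rule yields -61.9 kcal/mol plus 3.7 kcal/mol, that is -58.2 kcal/mol; the value computed at ωB97M-V/def2-TZVP is -59.6 kcal/mol, 1.4 kcal/mol away, inside the margin; a step beyond the span's end nearer the median can still lie inside the margin, which is the span's longer side.

How often such an estimate holds was counted on some computed cases of the class; for further cases it may hold less often.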